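Bonds to make and break in `CC(=O)O[C:9]1=[CH:8][CH:4]=[CH:2][C@H:1]1[SiH3:3]>>CC(=O)O[C:9]1=[CH:1][C@H:2]([SiH3:3])[CH:4]=[CH:8]1`: Si3-C2 forms and Si3-C1 breaks. The silyl group starts on C1, the one saturated ring carbon, which is bonded to C9, the carbon carrying the acetoxy group, and it ends on C2, the ring neighbour of C1 on the other side. The five-membered ring of C1, C2, C4, C8 and C9 stays intact on both sides. The double bonds have to move as well. C1-C9 rises to a double bond and C4-C8 rises to a double bond. C2-C4 drops to a single bond and C8-C9 drops to a single bond. The acetoxy group stays on C9 on both sides. The step drawn here, read from left to right, is a [1,5]-sigmatropic shift of a silyl group around a cyclopentadiene ring.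

The saddle point and the minima on both sides were optimised at B3LYP-D3(BJ)/def2-SVP, in the gas phase. Every other level in these notes is a single point on those same geometries. Open questions for later me: how high is the barrier for moving the silyl group from C1 to C2? How much does that number differ from level to level? And what is the energy difference between the two ring isomers? Convention for all of this: energies are given in electronic energy at B3LYP-D3(BJ)/def2-SVP in the gas phase, unless something else is named, and a barrier is counted from the reactant at its lowest located minimum.

Shifts come before the barriers themselves, counted from the geometry's own level. The dispersion term comes first. At B3LYP-D3(BJ)/def2-SVP, in electronic energy, the D3(BJ) dispersion term moves the barrier, counted from the reactant at its lowest located minimum, by 0.2 kcal/mol, which counts as about the same. Next, a different functional with a different basis set. Set against B3LYP-D3(BJ)/def2-SVP, M06-2X/6-31G(d)//B3LYP-D3(BJ)/def2-SVP lowers the barrier, counted from the reactant at its lowest located minimum, by 2.1 kcal/mol, both in electronic energy in the gas phase. Now that same functional, with the basis set swapped. Set against B3LYP-D3(BJ)/def2-SVP, M06-2X/def2-TZVP//B3LYP-D3(BJ)/def2-SVP lowers the barrier, counted from the reactant at its lowest located minimum, by 2.5 kcal/mol, both in electronic energy in the gas phase. Last, a third functional, on the basis set of the geometry's own level. Set against B3LYP-D3(BJ)/def2-SVP, PBE0-D3(BJ)/def2-SVP//B3LYP-D3(BJ)/def2-SVP lowers the barrier, counted from the reactant at its lowest located minimum, by 2.5 kcal/mol, both in electronic energy in the gas phase.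

Those were differences. Now the barriers themselves, in that same order, with the geometry's own level at the head. On the geometries optimised at B3LYP-D3(BJ)/def2-SVP, the saddle point's and those of the minima on both sides, the barrier in electronic energy above the reactant at its lowest located minimum in the gas phase comes to 15.0 kcal/mol at B3LYP-D3(BJ)/def2-SVP, 15.2 kcal/mol at B3LYP/def2-SVP, 12.9 kcal/mol at M06-2X/6-31G(d), 12.5 kcal/mol at M06-2X/def2-TZVP and 12.5 kcal/mol at PBE0-D3(BJ)/def2-SVP.

Reaction energies get their own paragraph, in the same order of levels, for the two ends of the step: silyl group on C1 on one side, on C2 on the other. The step from C1 to C2 comes with a reaction energy in electronic energy between the separate, relaxed molecules of the two sides at B3LYP-D3(BJ)/def2-SVP in the gas phase that comes to -0.3 kcal/mol. Then there is a reaction energy in electronic energy between the separate, relaxed molecules of the two sides at B3LYP/def2-SVP//B3LYP-D3(BJ)/def2-SVP in the gas phase that comes to -1.4 kcal/mol. For the next level in the order I note a reaction energy in electronic energy between the separate, relaxed molecules of the two sides at M06-2X/6-31G(d)//B3LYP-D3(BJ)/def2-SVP in the gas phase that comes to -0.4 kcal/mol. After that comes a reaction energy in electronic energy between the separate, relaxed molecules of the two sides at M06-2X/def2-TZVP//B3LYP-D3(BJ)/def2-SVP in the gas phase that comes to -0.5 kcal/mol. The last entry is a reaction energy in electronic energy between the separate, relaxed molecules of the two sides at PBE0-D3(BJ)/def2-SVP//B3LYP-D3(BJ)/def2-SVP in the gas phase that comes to -0.6 kcal/mol.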